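What can be read off the structures before any calculation is consulted? The reaction as drawn is `C[c:10]1[n:1][n:4][cH:8][n:3][n:6]1.CS[CH:2]=[CH2:7]>>CS[C@H:2]1[C@:10]2(C)[N:1]=[N:4][C@@H:8]([N:3]=[N:6]2)[CH2:7]1`. In `C[c:10]1[n:1][n:4][cH:8][n:3][n:6]1`, a six-membered ring with four nitrogen atoms, C10 carries a methyl group and C8 a hydrogen; two nitrogen atoms separate these carbons along each side of the ring. In `[CH2:7]=[CH:2]SC`, C2 carries the sulfur with its methyl group, and C7 is the methylene end. As drawn, from left to right, this step is a Diels-Alder reaction of an azine with an alkene.

The drawn product tells which bonds change. C10-C2 forms and C8-C7 forms, so the methyl-bearing carbon of the ring ends up bonded to the sulfur-bearing carbon. C2-C7 drops to a single bond, as do C10-N1, C10-N6, N3-C8 and N4-C8, while N1-N4 and N6-N3 each rise to a double bond.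

What has to be known next is the height of the barrier, and a barrier is a number at some level. So the first question is at which one. The saddle point and the minima on both sides were optimised at B3LYP-D3(BJ)/def2-SVP; every other level here is a single point on those structures. Barriers are counted from the separated molecules; unless something else is named they are given in electronic energy, in the gas phase, at B3LYP-D3(BJ)/def2-SVP.

How much does the barrier change when the basis set is swapped? In the calculation, going from B3LYP-D3(BJ)/def2-SVP to B3LYP-D3(BJ)/6-31G(d)//B3LYP-D3(BJ)/def2-SVP, in electronic energy in the gas phase, moves the barrier, counted from the separated molecules, by 0.3 kcal/mol, which counts as about the same. And what does the remaining level do? The calculation adds that going from B3LYP-D3(BJ)/def2-SVP to B3LYP-D3(BJ)/def2-TZVP//B3LYP-D3(BJ)/def2-SVP, in electronic energy in the gas phase, raises the barrier, counted from the separated molecules, by 4.2 kcal/mol.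

A shift is a difference; how high is the barrier itself at each level? The computed answer is that, keeping the structures of the saddle point and of the minima on both sides as B3LYP-D3(BJ)/def2-SVP gave them, the barrier in electronic energy above the separated molecules in the gas phase is 8.7 kcal/mol at B3LYP-D3(BJ)/def2-SVP, 8.4 kcal/mol at B3LYP-D3(BJ)/6-31G(d) and 12.9 kcal/mol at B3LYP-D3(BJ)/def2-TZVP.

What remains is the step as a whole: what separates the relaxed molecules of the two sides at each level? In the calculation the step has a reaction energy in electronic energy between the separate, relaxed molecules of the two sides at B3LYP-D3(BJ)/def2-SVP in the gas phase that comes to -20.8 kcal/mol. Beside it stands a reaction energy in electronic energy between the separate, relaxed molecules of the two sides at B3LYP-D3(BJ)/6-31G(d)//B3LYP-D3(BJ)/def2-SVP in the gas phase that comes to -22.5 kcal/mol. The last of the three is a reaction energy in electronic energy between the separate, relaxed molecules of the two sides at B3LYP-D3(BJ)/def2-TZVP//B3LYP-D3(BJ)/def2-SVP in the gas phase that comes to -14.8 kcal/mol. Outside that comparison, ωB97M-V/def2-TZVP, which benchmarks usually find more accurate, gives this step a reaction energy of -23.1 kcal/mol on the same geometries.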